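What happens in this step, and how far does its barrier depend on the kind of calculation?

Start with the groups that sit on and next to the reacting atoms in the reaction as drawn: `C[C:4](=O)[N:5](C)/[C:7](C)=[N:2]/c1ccccc1Cl>>C[C:4](=O)[N:2](c1ccccc1Cl)/[C:7](C)=[N:5]/C`. The step drawn here, read from left to right, is a 1,3-shift of an acyl group between the two nitrogens of an amidine.

Take the reactant one atom at a time. C4 is a carbonyl carbon: it carries a methyl group and a doubly bonded oxygen, and its third bond runs to N5. That makes the group on N5 an acetyl group. N5 also carries a methyl group, and its remaining single bond runs to C7. C7 is the amidine carbon: it has a methyl group of its own, a single bond to N5 and a double bond to N2. N2 carries the aryl group, a phenyl ring with a chlorine atom on the ring carbon next to the one bonded to N2. So in the reactant the acetyl group stands on the nitrogen with the methyl group, and the nitrogen with the aryl ring has no acetyl group.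

Four bonds change, all among the atoms C4, N5, C7 and N2. C4-N2 forms. C4-N5 breaks. N5-C7 rises to a double bond. C7-N2 drops to a single bond. The methyl groups, the carbonyl oxygen and the aryl ring stay on the atoms that held them. In the product, N2 now bears the acetyl group, the aryl ring and C7, and N5 bears its methyl group and the double bond to C7.

Both barriers are electronic energies in the gas phase, counted from the reactant at its lowest located minimum, on geometries from B3LYP-D3(BJ)/def2-SVP. At B3LYP/def2-SVP this step's barrier is 30.7 kcal/mol, at B3LYP-D3(BJ)/def2-SVP 31.1 kcal/mol: a move by +0.4 kcal/mol. Over 51 steps of the class, computed alike, that change has a median of 0.0 kcal/mol; its middle eight tenths run from -0.8 kcal/mol to +0.8 kcal/mol: this step lies inside that span. Between B3LYP/def2-SVP and B3LYP-D3(BJ)/def2-SVP the class's median move is small, 0.0 kcal/mol: on a next step of this class computed alike it is the allowance that counts: 0.8 kcal/mol around the barrier at B3LYP/def2-SVP with the median added, as in eight of ten or more of these steps. For this step too the sum came within the allowance: 30.7 kcal/mol, 0.4 kcal/mol from its barrier at B3LYP-D3(BJ)/def2-SVP; without the median added the miss is 0.4 kcal/mol; this step is one of the 51 steps counted.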